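Start with what was on the table. The forecaster saw the drawn structures and the list of bonds that change, and it saw none of the calculated numbers. The step as drawn is `C1c2cc(O)c([C@@](OC)([NH+:5]3CCCC3)[O-:7])c(c2[C@H](O)O[C@@H]1CCCCCCC)O.[nH:10]1cccc[c:2]1=[O:1]>>CCCCCCC[C@H]1O[C@@H](O)c2c(cc(O)c([C@@]([N:5]3CCCC3)([OH:7])OC)c2O)C1.[c:2]1([OH:1])[n:10]cccc1`. As drawn, the step is a proton relay via 2-pyridone that turns a zwitterionic tetrahedral adduct into the neutral form.

Read the left side as you would any scheme. In the substrate `C(CCCCC)C[C@@H]1Cc2c([C@H](O)O1)c(c([C@@](OC)([NH+:5]1CCCC1)[O-:7])c(c2)O)O`, one carbon carries a methoxy group, O7 with a negative charge, and N5 with a positive charge and H5. The pyridone `[O:1]=[c:2]1[nH:10]cccc1` holds H10 on N10, and O1 sits on C2 as a carbonyl oxygen. On the right, `C1C[N:5](CC1)[C@](OC)(c1c(O)c2[C@H](O)O[C@H](CCCCCCC)Cc2cc1O)[OH:7]` is neutral with the former H10 on O7, and `c1c[n:10][c:2]([OH:1])cc1` has the former H5 on O1 and no hydrogen on N10. Two bonds form, O7-H10 and H5-O1, and two break, N5-H5 and N10-H10.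

The forecaster reasoned that the substrate would be a very poor resting state in the gas phase. It argued that removing both charges should release much more energy than the pyridone's change of tautomer costs. The forecaster concluded that the barrier should be low. It also reasoned that the tight hold between the partners and the zero-point loss in the moving protons should lower the effective barrier. On the bonds, the forecaster judged O7 to be the strongest base present and expected the proton on N10 to be fairly acidic. H10 should therefore move first. The forecaster thought O1 would be only weakly basic until the ring had lost H10, and it expected H5 to remain closer to N5. At the transition state it pictured a short O7-H10 contact and a long H5-O1 contact.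

Now for the calculation. The measure is gas-phase free energy (low modes after Grimme, at 298 K and 1 atm), from the minimum at the start of the path; at the reactant end the molecules lie together as one complex. Energies and coordinates were taken from a neural network potential, OrbMol v2.

The first thing a chemist asks is how hard the step is, and the calculation puts it at a barrier of 5.4 kcal/mol. The blind forecast of 3.0 kcal/mol for the barrier turned out 2.4 kcal/mol too low. Between the two sides stands a reaction energy of 2.8 kcal/mol, from the first minimum to the last, with the products together as one complex. At this level and between these minima the step is uphill, so the forecaster's guess of a net release of energy did not hold. The barrier starts from a single conformer and arrangement of the partners, and a lower one may exist.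

Next come the bonds that break. The reactants show N5-H5 measuring 1.03 Å at the path's start and an N10-H10 distance of 1.05 Å at the path's start. At the transition state, N5-H5 at the saddle, 1.20 Å, is shorter than N10-H10, 1.63 Å. The bond orders are of Wiberg's kind, from GFN2-xTB. The two bonds that break carry a bond order of 0.53 for N5-H5 in the transition structure and a bond order of 0.14 for N10-H10. The two that form carry a bond order of 0.73 for O7-H10 and a bond order of 0.34 for H5-O1. In the pyridone ring, the carbon-oxygen bond comes in at a bond order of 1.32 for O1-C2.

That leaves the distances at the two oxygens. The products have O7-H10 of length 0.99 Å in the path's last minimum and an H5-O1 distance of 1.00 Å in the path's last minimum. On the substrate's oxygen, the saddle point has O7-H10 measuring 1.03 Å in the transition structure. The guess of 1.20 Å for O7-H10 turned out 0.17 Å too long. On the pyridone's oxygen, the same structure has H5-O1 at 1.32 Å in the transition structure. The guess of 1.45 Å for H5-O1 was 0.13 Å too long. The potential imitates ωB97M-V with def2-TZVPD. To match DFT on like steps, the energy of the saddle point was lowered by three tenths of a kcal/mol. The drawing leaves out a hydrogen bond from a hydroxyl hydrogen of the substrate to O7, present at all three points.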